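`CC(C)[C:1]1=[C:8](C)[CH2:6][N:4]=[N:3][CH2:5]1>>CC(C)[C:1]([C:8](C)=[CH2:6])=[CH2:5].[N:3]#[N:4]`

`C[C:8]1=[C:1](F)[CH2:5][N:3]=[N:4][CH2:6]1>>C[C:8]([C:1](F)=[CH2:5])=[CH2:6].[N:3]#[N:4]`

Read from left to right, both reactions drawn here are of one class: each is a retro-Diels-Alder loss of dinitrogen from a 3,6-dihydropyridazine to a diene.

In the isopropyl member and the fluoro member alike, the ring holds six atoms, in the sequence C1, C8, C6, N4, N3, C5. C1 and C8 are joined by the ring's carbon-carbon double bond, N3 and N4 by its nitrogen-nitrogen double bond, and the methylene carbons C5 and C6 link these two units. C8 carries a methyl group in both molecules. The same changes run through both reactions. C5-N3 breaks and C6-N4 breaks, and no bond forms between atoms that were apart. C5-C1 rises to a double bond, C8-C6 rises to a double bond, and C1-C8 drops to a single bond. N3 and N4 remain bonded to each other, and their double bond is a triple bond in the product. The one group that differs stands on C1: an isopropyl group in the isopropyl member, a fluorine atom in the fluoro member. C1 is an alkene carbon of the ring, bonded directly to C5, one end of a breaking bond. The bond from C1 to this group is drawn alike on both sides. The products are dinitrogen and an open-chain diene, with C5 and C6 as its methylene ends, the methyl group on C8 and the varied group on C1.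

Two barriers that lie 1.0 kcal/mol or less apart count as too close to call; the zero of both barriers is the reactant at its lowest located minimum; all barriers here are electronic energies in the gas phase; the geometries come from B3LYP-D3(BJ)/def2-SVP for both levels. For the isopropyl member the barrier at B3LYP/def2-SVP is 12.6 kcal/mol, for the fluoro member it is 10.9 kcal/mol: the fluoro member has the lower barrier, by 1.7 kcal/mol. At B3LYP-D3(BJ)/def2-SVP, the isopropyl member has a barrier of 12.1 kcal/mol and the fluoro member one of 10.7 kcal/mol: the two lie 1.4 kcal/mol apart, and the fluoro member has the lower barrier. The isopropyl member's barrier moves by -0.5 kcal/mol from B3LYP/def2-SVP to B3LYP-D3(BJ)/def2-SVP, the fluoro member's by -0.2 kcal/mol; taken as the fluoro member's barrier less the isopropyl member's, the gap is -1.7 kcal/mol at B3LYP/def2-SVP and -1.4 kcal/mol at B3LYP-D3(BJ)/def2-SVP, a move of 0.3 kcal/mol. Taking the counted pairs of the class together, 315 pairs of 253 reactions, the median size of a barrier's move is 0.4 kcal/mol, that of a gap's move 0.3 kcal/mol; 0.8 kcal/mol or less is the move of eight gaps in ten; where the gap is called at B3LYP/def2-SVP, in 159 pairs, the order holds at B3LYP-D3(BJ)/def2-SVP in 128, turns in 1 and is too close to call in 30; the count takes in this pair too. Should a further pair of this class come up, take the gap at B3LYP/def2-SVP as the estimate of the gap at B3LYP-D3(BJ)/def2-SVP, usually to within 0.8 kcal/mol; a single barrier moves further, though by less than twice as much: 0.4 kcal/mol in the median against 0.3 kcal/mol; how true either level is lies outside these numbers. The gap of this pair moves by 0.3 kcal/mol, which lies within the 0.8 kcal/mol that covers eight cases of ten; the order of the two holds, with the fluoro member the lower at B3LYP/def2-SVP as at B3LYP-D3(BJ)/def2-SVP.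

How often such an estimate holds was counted on some computed cases of the class; for further cases it may hold less often.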